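`CC(C)/[CH:4]=[S+:5]/[O-:3].CC(C)O[CH:7]=[CH2:8]>>CC(C)O[C@H:7]1[O:3][S:5][C@@H:4](C(C)C)[CH2:8]1`

`CC(C)/[CH:4]=[S+:5]/[O-:3].C1CC([CH:7]=[CH2:8])C1>>CC(C)[C@@H:4]1[S:5][O:3][C@H:7](C2CCC2)[CH2:8]1`

One class holds both reactions shown: taken from left to right as drawn, either one is a 1,3-dipolar cycloaddition of a sulfine (a thiocarbonyl oxide) to an alkene.

Same in both: the left-hand side holds one sulfine, with C4 double-bonded to S5, O3 on S5 and an isopropyl group on C4. Formal charges there: plus on S5, minus on O3. Its partner each time is an alkene, C7 double-bonded to C8, with C8 a methylene end. The right-hand side of each is one neutral molecule, a ring of five atoms running C4, S5, O3, C7, C8. Bonds to note down, the same for both reactions: C4-C8 forms, joining the sulfine carbon to the methylene end, and O3-C7 forms, joining the sulfine oxygen to the substituted alkene carbon. C4-S5 drops to a single bond, and C8-C7 drops to a single bond. The formal charges on S5 and O3 are gone.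

The one changed group stands on C7. In the isopropoxy member it is an isopropoxy group, bound through its own oxygen. In the cyclobutyl member it is a four-membered carbon ring, bound through one ring carbon. On both sides the group stands directly on an atom whose bonds change: on the left on an alkene carbon, on the right on the ring carbon between O3 and C8.

Right-hand side less left-hand side, taken between the separate, relaxed molecules of the two sides: that is either member's reaction energy; reactants and products keep the structures optimised at B3LYP-D3(BJ)/def2-SVP, at whichever level their energy is computed; only the level changes; the reaction energies stay electronic and in the gas phase; lower means further towards the negative; at 1.0 kcal/mol or less apart, two reaction energies are too close to call.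

At B3LYP-D3(BJ)/def2-SVP the reaction energy of the isopropoxy member is -50.7 kcal/mol and that of the cyclobutyl member -47.9 kcal/mol; the difference comes to 2.8 kcal/mol, and the lower value belongs to the isopropoxy member.

The isopropoxy member's reaction energy at B3LYP-D3(BJ)/def2-TZVP amounts to -31.0 kcal/mol, the cyclobutyl member's to -29.3 kcal/mol; the two differ by 1.7 kcal/mol, with the isopropoxy member the lower.

The difference, the cyclobutyl member's reaction energy less the isopropoxy member's, is what a formal exchange would cost or give: the cyclobutyl member's reaction forwards together with the isopropoxy member's backwards.

The step from B3LYP-D3(BJ)/def2-SVP to B3LYP-D3(BJ)/def2-TZVP changes the reaction energy of the isopropoxy member by +19.7 kcal/mol and that of the cyclobutyl member by +18.6 kcal/mol; with its sign, the difference is +2.8 kcal/mol before and +1.7 kcal/mol after the change, 1.1 kcal/mol apart.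

From 376 reactions of this class 480 pairs were formed and counted: this change of level shifts a reaction energy by 18.3 kcal/mol and the difference within a pair by 0.6 kcal/mol, median sizes; in eight pairs out of ten the difference changes by at most 1.5 kcal/mol; ranking is possible at B3LYP-D3(BJ)/def2-SVP for 374 pairs: at B3LYP-D3(BJ)/def2-TZVP the ranking comes out the same in 329, opposite in 2, too close to call in 43; that count includes this pair.

For a pair of the class that was not counted, no correction is applied: the difference at B3LYP-D3(BJ)/def2-SVP is taken over at B3LYP-D3(BJ)/def2-TZVP, and eight times out of ten that misses by 1.5 kcal/mol or less; of the 374 ranked pairs the ranking survives in 329; the 0.6 kcal/mol of a difference compares with 18.3 kcal/mol for a reaction energy on its own: at least double; the 1.5 kcal/mol reflects how the differences scatter, not how accurate either level is.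

Carried over unchanged, this pair's difference would be off by 1.1 kcal/mol, within the 1.5 kcal/mol allowed; at B3LYP-D3(BJ)/def2-SVP as at B3LYP-D3(BJ)/def2-TZVP, the lower reaction energy belongs to the isopropoxy member.

How often such an estimate holds was counted on some computed cases of the class; for further cases it may hold less often.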